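`c1coc([C:8]([O:9][CH2:5][C:1]#[CH:6])=[CH2:3])c1`

C3-C6 has to be made and O9-C5 has to be broken in `c1coc([C:8]([O:9][CH2:5][C:1]#[CH:6])=[CH2:3])c1>>c1coc([C:8](=[O:9])[CH2:3][CH:6]=[C:1]=[CH2:5])c1`. As drawn, from left to right, this step is a propargyl Claisen-type [3,3]-sigmatropic rearrangement to an allene.

What is the reactant? It is an ether, in which O9 joins C8 to C5. C8 is a doubly bonded carbon, and its partner in that double bond is C3, a terminal methylene carbon. C8 also carries a furan ring, attached through the ring carbon next to the ring oxygen. C5 is a methylene carbon that links O9 to C1. C1 is triple-bonded to C6, and C6 is the terminal alkyne carbon, with one hydrogen on it.

What is the product? It is a ketone and an allene in one open chain. C8 is now a carbonyl carbon, double-bonded to O9, and it still carries the furan ring. C3 is a methylene carbon between C8 and C6. C6 has one hydrogen and a double bond to C1. C1 has a second double bond, to C5, and C5 is now a terminal methylene carbon.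

Which other bonds change as drawn? C8-O9 rises to a double bond. C5-C1 rises to a double bond. C3-C8 drops to a single bond. C1-C6 goes from a triple bond in the reactant to a double bond in the product.

Which atoms take part? In the reactant they run as one chain: C3, C8, O9, C5, C1, C6. The two ends of this chain are C3 and C6, and C3-C6 forms between them. In the middle of the chain, O9-C5 breaks. At the saddle point these reacting atoms form a ring of six atoms.

What do the reacting atoms bear? C3 and C5 each bear two hydrogens, C6 bears one, and C1 and O9 bear none. C8 bears the furan ring, the one group on the six atoms apart from hydrogen. That ring has five atoms, one of them oxygen, and it is drawn alike on both sides of the reaction.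

Energies are electronic, at B3LYP-D3(BJ)/def2-SVP in the gas phase, counted from the minimum at the reactant end of the path; how far a bond has come means the share made of its change in Wiberg bond order between the path's two ends. This step's barrier is 20.9 kcal/mol and its reaction energy -29.8 kcal/mol. The saddle point has C3-C6 at 2.06 Å (bond order 0.42) and O9-C5 at 1.63 Å (bond order 0.67).

On the mean the two forming and breaking bonds have come 35% of their way at the saddle point; the 206 steps of its class computed alike show a median of 39%, eight of ten between 35% and 40%: this step lies at the lower edge of that span, within a point of its end. These steps split at their median reaction energy, -23.6 kcal/mol: the more downhill half has its saddle points at a median of 38%, the other half at 40%: in this class the bonds have come less far at the saddle points of the more downhill steps; this step is of the more downhill half. Taken class by class, 167 classes computed alike: the classes' saddle points lie at a median of 26% in the third with the most downhill median reaction energies (-107.9 kcal/mol to -35.0 kcal/mol), 39% in the middle third, 51% in the third at the uphill end (-7.8 kcal/mol to +38.4 kcal/mol); this step's class, at -23.6 kcal/mol, belongs to the middle third; for related steps textbooks know this direction, the more downhill the earlier the saddle point, as the Hammond postulate. In this step's class the bonds have come within 4 points of the class's median in eight of ten or more of the steps: so much to allow for on a next step of the class; less far the more downhill that next step is.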